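Take these molecules in turn, beginning with `C[C@H]1COC2(CCN(c3nc(=O)c4cc(C(F)(F)F)[cH:2][c:7](-[n:4]5[c:1](C)cc[c:5]5[CH3:6])[c:3]4s3)CC2)O1`, case A. At the far end a dioxolane ring with a methyl group shares its ketal carbon with a piperidine ring. The piperidine nitrogen sits on a sulfur-containing ring that carries a ring carbonyl and is fused to a benzene ring. Walking on, that benzene ring bears a trifluoromethyl group, and at C7 it holds a pyrrole through its nitrogen, giving the bond N4-C7. Each shows a rotation around the bond between two aromatic rings, through the flat form. Around N4-C7 of case A, C5 bears a methyl group, C1 bears a methyl group, C3 belongs to a fused ring and C2 bears a hydrogen. The coordinates and energies are those of OrbMol v2 (a neural network potential). In the flat form of case A C5 lines up with C2, and C1 with C3. The twist about N4-C7 of case A moves from about 85° through 9° at the top to about 85°. On the edge where C5 of case A faces C2, the closest contact at the top is H6···H2 at 1.83 Å.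

Next comes `CCCN(CCC)c1cc(C)[n:14][c:15]2n1n[cH:16][c:12]2-[c:10]1[c:9](C)cc(N(C)C)n[c:13]1[CH3:11]`, case B. Start at the dipropylamino group, which sits on the pyrimidine half of a fused system, a pyrimidine sharing an edge with a pyrazole. From there, walk across to C12 on the pyrazole, bonded as C12-C10 to a pyridine ring carrying a dimethylamino group. Around C12-C10 of case B, C15 belongs to a fused ring, C16 bears a hydrogen, C9 bears a methyl group and C13 bears a methyl group. At the top C15 of case B faces C13 and C16 faces C9. The angle between the two ring planes of case B goes from about 70° at the outset to 4° at the top and to about 65° at the finish. At the top, where C15 of case B meets C13, N14···H11 is down to 2.41 Å.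

Last is `CCc1c(N(CC2CC2)CC2CC2)c2cc[cH:23][c:18](-[c:17]3[c:21]([CH3:20])cc(OC)c[c:22]3C)[n:19]2[n:24]1`, case C. Its far end is a nitrogen carrying cyclopropylmethyl groups, attached to a pyrazole ring that also bears an ethyl group. That pyrazole shares an edge with a pyridine ring, and C18 of the pyridine ring is bonded as C18-C17 to a benzene ring with a methoxy group opposite the bond. Of the four atoms beside the axis of case C, C23 bears a hydrogen, N19 belongs to a fused ring, C21 bears a methyl group and C22 bears a methyl group. Going through the plane brings N19 of case C past C21 and C23 past C22. The angle between the two ring planes of case C goes from about 75° at the outset to 8° at the top and to about 80° at the finish. At the top, where N19 of case C meets C21, N24···H20 is down to 2.34 Å. The potential mimics ωB97M-V in def2-TZVPD.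

How do the barriers rank? Each molecule has a single computed transition state here, and more may exist. Keep the drawings beside you for the numbers that follow. Numbers mean gas-phase electronic energy, counted from the first minimum. On that scale the computation yields a 16.4 kcal/mol barrier for case B and a 32.7 kcal/mol barrier for case C. Alongside them stands a barrier of 38.7 kcal/mol for case A. One starting conformer of each molecule was followed. End minus start of case A comes to 0.0 kcal/mol, and the two count as level. End minus start of case B comes to 0.0 kcal/mol, and the two count as level. The end of case C lies at 0.2 kcal/mol against the start, which counts as level. The barriers rise in the order case B, case C, case A. Read that order against the drawings above. These are different molecules, so a gap in barrier need not come from the axis alone.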